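Two bonds have to be made in `C/[CH:5]=[CH:2]/[CH:4]=[O:7].C/[CH:8]=[CH:9]/c1ccco1>>C[C@H:5]1[CH:2]=[CH:4][O:7][C@H:9](c2ccco2)[C@H:8]1C`: C5-C8 and O7-C9. As drawn, no bond breaks outright, yet the drawn structures ask for more: C5-C2 drops to a single bond, C4-O7 drops to a single bond, C8-C9 drops to a single bond, and C2-C4 rises to a double bond. As drawn, from left to right, this step is a hetero-Diels-Alder reaction of a heterodiene with an alkene. The product is a six-membered ring holding O7, with a furan ring on C9 and methyl groups on C5 and C8.

What has to be known about the saddle point of this step? The calculation locates it at B3LYP-D3(BJ)/def2-SVP, as a structure in which the reacting atoms form a ring of six atoms, and the transition state is endo with respect to the methyl group on C8, with the furan ring exo. The minima on both sides were optimised at that level too, and every other level named below is a single point on those geometries. Two questions stand open. How high is the barrier at each level? And how far does each number lie from the one at the level of the optimisation?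

One convention for what comes: unless something else is named, barriers are counted from the separated molecules and given in electronic energy, in the gas phase, at B3LYP-D3(BJ)/def2-SVP. At the level of the optimisation, the calculation finds a 17.0 kcal/mol barrier at B3LYP-D3(BJ)/def2-SVP in the gas phase, in electronic energy, above the separated molecules. With the basis set exchanged and the functional kept, the same geometries yield a 21.2 kcal/mol barrier at B3LYP-D3(BJ)/def2-TZVP//B3LYP-D3(BJ)/def2-SVP in the gas phase, in electronic energy, above the separated molecules. Exchanging the functional while the basis set remains gives a 21.3 kcal/mol barrier at ωB97X-D/def2-SVP//B3LYP-D3(BJ)/def2-SVP in the gas phase, in electronic energy, above the separated molecules. A third functional comes with two basis sets, and on those geometries its first basis set yields a 21.2 kcal/mol barrier at M06-2X/6-31G(d)//B3LYP-D3(BJ)/def2-SVP in the gas phase, in electronic energy, above the separated molecules. On the same geometries its second basis set yields a 22.4 kcal/mol barrier at M06-2X/6-311+G(d,p)//B3LYP-D3(BJ)/def2-SVP in the gas phase, in electronic energy, above the separated molecules.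

What lies between the two ends of the step, at the same levels and in the same order? The optimisation's own level brings a reaction energy of -21.0 kcal/mol at B3LYP-D3(BJ)/def2-SVP in the gas phase, in electronic energy, between the separate, relaxed molecules of the two sides. The exchanged basis set brings a reaction energy of -13.2 kcal/mol at B3LYP-D3(BJ)/def2-TZVP//B3LYP-D3(BJ)/def2-SVP in the gas phase, in electronic energy, between the separate, relaxed molecules of the two sides. The exchanged functional brings a reaction energy of -28.2 kcal/mol at ωB97X-D/def2-SVP//B3LYP-D3(BJ)/def2-SVP in the gas phase, in electronic energy, between the separate, relaxed molecules of the two sides. The third functional's first basis set comes to a reaction energy of -28.9 kcal/mol at M06-2X/6-31G(d)//B3LYP-D3(BJ)/def2-SVP in the gas phase, in electronic energy, between the separate, relaxed molecules of the two sides. Its second comes to a reaction energy of -24.9 kcal/mol at M06-2X/6-311+G(d,p)//B3LYP-D3(BJ)/def2-SVP in the gas phase, in electronic energy, between the separate, relaxed molecules of the two sides.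

Now the second question, how far each barrier lies from the reference. For the exchanged basis set, with B3LYP-D3(BJ)/def2-SVP as the reference, B3LYP-D3(BJ)/def2-TZVP//B3LYP-D3(BJ)/def2-SVP gives a barrier, counted from the separated molecules, that is 4.2 kcal/mol higher, in electronic energy in the gas phase. For the exchanged functional, with B3LYP-D3(BJ)/def2-SVP as the reference, ωB97X-D/def2-SVP//B3LYP-D3(BJ)/def2-SVP gives a barrier, counted from the separated molecules, that is 4.3 kcal/mol higher, in electronic energy in the gas phase. For the third functional's first basis set, with B3LYP-D3(BJ)/def2-SVP as the reference, M06-2X/6-31G(d)//B3LYP-D3(BJ)/def2-SVP gives a barrier, counted from the separated molecules, that is 4.2 kcal/mol higher, in electronic energy in the gas phase. For its second, with B3LYP-D3(BJ)/def2-SVP as the reference, M06-2X/6-311+G(d,p)//B3LYP-D3(BJ)/def2-SVP gives a barrier, counted from the separated molecules, that is 5.4 kcal/mol higher, in electronic energy in the gas phase. Endo and exo go by the alkene's methyl group here, and not by its aryl group.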